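I begin with the bonds to be made and broken, and I need the labelled structures for that: `O=C1CC[N+:6](=[CH2:2])[N-:9]1.N#CC[N:1]=[CH2:5]>>N#CC[N:1]1[CH2:2][N:6]2CCC(=O)[N:9]2[CH2:5]1`.

I read off the changes. C2-N1 forms. N9-C5 forms. C2-N6 drops to a single bond. N1-C5 drops to a single bond.

Now I check who carries what. N6 bears the positive charge and N9 the negative one. C2 is the methylene end on N6. The five-membered ring of the dipole holds a carbonyl group, and that carbonyl carbon is bonded to N9. In the partner, C5 is the imine carbon, doubly bonded to N1. N1 bears the cyanomethyl group. The new bonds tie C2 to N1 and N9 to C5. The product therefore has two five-membered rings, and they share the N6-N9 bond.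

As drawn, from left to right, this step is a 1,3-dipolar cycloaddition of an azomethine imine to an imine.

Next I settle where the structures come from. In the calculation, the saddle point and the minima on both sides were optimised at B3LYP-D3(BJ)/def2-SVP. The saddle point has the endo shape. Two other levels are single points on those geometries.

That leaves me with four questions. What does each change of level do to the barrier? How high is the barrier at each level? How much energy separates the two sides? Where does the complex of the two partners stand?

I fix the convention before I touch any energy: barriers are counted from the separated molecules; unless something else is named they are given in electronic energy, in the gas phase, at B3LYP-D3(BJ)/def2-SVP.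

I take the shifts one at a time, beginning with the level that comes up in the first question.

Going from B3LYP-D3(BJ)/def2-SVP to M06-2X/6-311+G(d,p)//B3LYP-D3(BJ)/def2-SVP, in electronic energy in the gas phase, raises the barrier, counted from the separated molecules, by 1.6 kcal/mol.

I move on to the second level.

Going from B3LYP-D3(BJ)/def2-SVP to ωB97M-V/def2-TZVP//B3LYP-D3(BJ)/def2-SVP, in electronic energy in the gas phase, raises the barrier, counted from the separated molecules, by 3.5 kcal/mol.

With the shifts done, I turn to the barriers themselves: on the geometries optimised at B3LYP-D3(BJ)/def2-SVP, the saddle point's and those of the minima on both sides, the barrier in electronic energy above the separated molecules in the gas phase comes to 0.4 kcal/mol at B3LYP-D3(BJ)/def2-SVP, 2.0 kcal/mol at M06-2X/6-311+G(d,p) and 3.9 kcal/mol at ωB97M-V/def2-TZVP.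

Now the two sides of the step. I compare the relaxed product with the relaxed starting molecules. The calculation puts the step at a -34.8 kcal/mol reaction energy in electronic energy between the separate, relaxed molecules of the two sides at B3LYP-D3(BJ)/def2-SVP in the gas phase. Next comes a -37.2 kcal/mol reaction energy in electronic energy between the separate, relaxed molecules of the two sides at M06-2X/6-311+G(d,p)//B3LYP-D3(BJ)/def2-SVP in the gas phase. I close the list with a -37.0 kcal/mol reaction energy in electronic energy between the separate, relaxed molecules of the two sides at ωB97M-V/def2-TZVP//B3LYP-D3(BJ)/def2-SVP in the gas phase.

One question remains. How high is the climb once the two partners sit together? I write down a 16.4 kcal/mol barrier in electronic energy above the complex of the two partners at B3LYP-D3(BJ)/def2-SVP in the gas phase. Counted from the complex of the two partners the barrier in electronic energy at B3LYP-D3(BJ)/def2-SVP in the gas phase is 16.0 kcal/mol higher than counted from the separated molecules. Keep basis-set superposition in mind: with a double-zeta basis, partners that sit close use each other's basis functions, so the complex and the saddle point both come out a few kcal/mol too low relative to the separated molecules.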